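`c1coc(-c2c[c:6]([O:7][CH2:11][CH:9]=[CH2:4])[cH:2][cH:8][cH:1]2)n1`

The ether oxygen O7 sits on the ring carbon C6 and carries the allyl chain, with the methylene carbon C11 bound to O7, then C9, then the terminal methylene carbon C4 at the far side of the double bond. C2 stands next to C6 in the benzene ring and bears a hydrogen. The oxazole ring sits on the ring carbon across from C2.

The reaction as drawn is `c1coc(-c2c[c:6]([O:7][CH2:11][CH:9]=[CH2:4])[cH:2][cH:8][cH:1]2)n1>>C1=C(c2ncco2)[CH:1]=[CH:8][C@@H:2]([CH2:4][CH:9]=[CH2:11])[C:6]1=[O:7]`. The step drawn here, read from left to right, is a Claisen-type [3,3]-sigmatropic rearrangement of an allyl vinyl or allyl aryl ether, sulfide or amine.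

Reading the two sides against each other, C2-C4 forms and O7-C11 breaks. C6-O7 rises to a double bond, C11-C9 rises to a double bond, and C9-C4 drops to a single bond. Within the ring, C2-C6 and C2-C8 drop to single bonds, and C8-C1 rises to a double bond. In the product C2 carries its hydrogen and the allyl group, and C6 is a ketone carbon. The drawing shows no change in the oxazole ring. Three matters stay open from the drawing alone: the place of the transition state, the height of the barrier, and the order of the two bond changes.

The setting, unless another is named: electronic energy, B3LYP-D3(BJ)/def2-SVP, the gas phase, with a barrier measured from the minimum at the reactant end of the path. The bond orders are of Wiberg's kind, in the IAO basis.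

On the climb, the atoms to look at are C2 and C4, which are to be joined, and O7 and C11, which are to part. Once 50% of the stretch of the path in which the bonds change lies behind, the electronic energy at B3LYP-D3(BJ)/def2-SVP in the gas phase has come to 34.1 kcal/mol above the minimum at the reactant end of the path; C2-C4 measures 2.24 Å (bond order 0.33), O7-C11 measures 2.07 Å (0.34).

Where does the transition state lie? The transition state lies at 54% of the stretch of the path in which the bonds change. In terms of bond order, at the transition state the two forming and breaking bonds stand, on average, at 54% of their change in bond order; under 40% counts as early and over 60% as late, so it is central; the per cent of the stretch measures something else, the place on the way.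

How high is the barrier? The calculation finds a 34.2 kcal/mol barrier at B3LYP-D3(BJ)/def2-SVP in the gas phase, in electronic energy, above the minimum at the reactant end of the path, and beside it a 40.0 kcal/mol barrier at ωB97M-V/def2-TZVP//B3LYP-D3(BJ)/def2-SVP in the gas phase, in electronic energy, above the minimum at the reactant end of the path.

At the saddle point the six atoms C2, C6, O7, C11, C9 and C4 lie roughly as in the chair form of cyclohexane.

Do the two bonds change together or one after the other? Along the path C2-C4 lags behind O7-C11. In the calculation, O7-C11 has made half of its change by 40% of the stretch of the path in which the bonds change, and C2-C4 has made half of its change by 61% of that stretch. The path runs in one stage.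

Beyond the saddle point, C2-C4 and O7-C11 are again the bonds to look at. Once 96% of the stretch of the path in which the bonds change lies behind, the electronic energy at B3LYP-D3(BJ)/def2-SVP in the gas phase has come to 20.1 kcal/mol above the minimum at the reactant end of the path; C2-C4 measures 1.66 Å (bond order 0.86), O7-C11 measures 2.47 Å (0.05).

At 96% of that stretch the path is not yet at its end: the energy there lies 8.2 kcal/mol above the minimum at the product end of the path. The step comes out with an 11.9 kcal/mol reaction energy at B3LYP-D3(BJ)/def2-SVP in the gas phase, in electronic energy, between the minima at the two ends of the path.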